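One bond has to form and two have to break in `CC(=O)[C@:2]1([Se@@:6](C)=[O:5])CCCC[CH2:3]1>>CC(=O)[C:2]1=[CH:3]CCCC1.C[Se:6][OH:5]`: H3-O5 forms, and H3-C3 and C2-Se6 break. The step drawn here, read from left to right, is a selenoxide syn elimination.

Start with the left side. C2 is a carbon of a six-membered ring, and it carries an acetyl group and the selenium atom Se6. Se6 also carries a methyl group and is double-bonded to O5. C3 is the ring neighbour of C2, and it holds H3. On the right side, the ring in `CC(=O)[C:2]1=[CH:3]CCCC1` has a double bond between C2 and C3 with the acetyl group still on C2, and `C[Se:6][OH:5]` has the former H3 on O5 and O5 on Se6. The methyl group stays on Se6 throughout. C3-C2 rises to a double bond, and Se6-O5 drops to a single bond.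

In the calculation the atoms H3, C3, C2, Se6 and O5 form a ring of five atoms at the transition state. The acetyl carbonyl group there is s-cis, with its oxygen on the same side of its bond to C2 as the forming double bond C3-C2. The path runs in one stage.

A word on the numbers: what follows is electronic energy at B3LYP-D3(BJ)/def2-SVP in the gas phase wherever nothing else is named, with each barrier counted from the minimum at the reactant end of the path. As for the bonds, the bond orders are of Wiberg's kind, in the IAO basis.

I look to H3, O5 and Se6. 4% into the stretch of the path in which the bonds change, the electronic energy at B3LYP-D3(BJ)/def2-SVP in the gas phase stands at 2.2 kcal/mol above the minimum at the reactant end of the path; H3-O5 is 2.03 Å long (bond order 0.05), H3-C3 is 1.11 Å long (0.88), C2-Se6 is 2.25 Å long (0.64).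

Where on this path does the transition state lie? The transition state comes at 60% of the stretch of the path in which the bonds change. How high is it? The climb comes out as a barrier of 10.4 kcal/mol in electronic energy above the minimum at the reactant end of the path at B3LYP-D3(BJ)/def2-SVP in the gas phase. Beside that stands a barrier of 20.2 kcal/mol in electronic energy above the minimum at the reactant end of the path at ωB97M-V/def2-TZVP//B3LYP-D3(BJ)/def2-SVP in the gas phase.

Do H3-C3 and H3-O5 change together or one after the other? Along the path H3-C3 and H3-O5 change together. At what point along the stretch is each of the three bonds half changed? H3-O5 is half changed at 63% of the stretch of the path in which the bonds change; H3-C3 is half changed at 63% of that stretch; C2-Se6 is half changed at 56% of that stretch. Which of the two bonds to H3 has come further at the transition state? At the transition state, H3-C3 and H3-O5 are about equally far along. How far have the three forming and breaking bonds come at the transition state, on average? The three forming and breaking bonds have made 44% of their change in bond order at the transition state, on average: by that measure (under 40% early, over 60% late) it is central; where it lies on the way, in per cent of the stretch, is another measure.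

Then take H3-O5, H3-C3 and C2-Se6 once more. 97% into the stretch of the path in which the bonds change, the electronic energy at B3LYP-D3(BJ)/def2-SVP in the gas phase stands at 6.1 kcal/mol below the minimum at the reactant end of the path; H3-O5 is 0.99 Å long (bond order 0.79), H3-C3 is 1.88 Å long (0.07), C2-Se6 is 2.89 Å long (0.06). At 97% of that stretch the path is not yet at its end: the energy there lies 6.3 kcal/mol above the minimum at the product end of the path. Overall the step has a reaction energy of -12.4 kcal/mol in electronic energy between the minima at the two ends of the path at B3LYP-D3(BJ)/def2-SVP in the gas phase.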